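`O=[C:3]=[C:2](F)F.C[Si](C)(C)[C:1]#[CH:8]>>C[Si](C)(C)[C:1]1=[CH:8][C:3](=O)[C:2]1(F)F`

`O=[C:3]=[C:2](F)F.Cl[C:1]#[CH:8]>>O=[C:3]1[C:2](F)(F)[C:1](Cl)=[CH:8]1`

One class holds both reactions shown: taken from left to right as drawn, either one is a [2+2] cycloaddition of a ketene with an alkyne to a cyclobutenone.

Both reactions share one left-hand partner, the ketene `O=[C:3]=[C:2](F)F`, in which C3 bears the oxygen and C2 the two fluorine atoms. In the trimethylsilyl member the second molecule on the left-hand side is the alkyne `C[Si](C)(C)[C:1]#[CH:8]`, in the chloro member the alkyne `Cl[C:1]#[CH:8]`. The right-hand side of each reaction holds a single molecule, a cyclobutenone with a four-membered ring: `C[Si](C)(C)[C:1]1=[CH:8][C:3](=O)[C:2]1(F)F` for the trimethylsilyl member and `O=[C:3]1[C:2](F)(F)[C:1](Cl)=[CH:8]1` for the chloro member. The bonds change alike in both reactions. The right-hand side has two bonds that the left-hand side lacks: C2-C1 joins the fluorine-bearing ketene carbon to the substituted alkyne carbon, and C3-C8 joins the oxygen-bearing ketene carbon to the alkyne carbon that bears hydrogen. No bond as drawn is lost outright. C2-C3, a double bond on the left-hand side, drops to a single bond, and C8-C1, a triple bond there, is a double bond in the ring. The one group that differs is the substituent on C1: a trimethylsilyl group, bonded through silicon, in one member and a chlorine atom in the other. On each side it is bonded directly to an atom whose bonds change: on the left-hand side to the alkyne carbon C1, on the right-hand side to the ring carbon C1, between C2 and C8.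

A difference of 1.0 kcal/mol or less is too close to call; above that, the lower reaction energy is the more negative or less positive one; both reaction energies are defined alike: the difference between the separate, relaxed molecules of the two sides, with the left-hand side subtracted; what is compared throughout is the electronic reaction energy at B3LYP-D3(BJ)/def2-SVP; the structures of reactants and products were optimised once, in the gas phase, and both media use them.

Taken in the gas phase, the reaction energy is -68.7 kcal/mol in the trimethylsilyl member's case and -78.0 kcal/mol in the chloro member's: the chloro member is lower in reaction energy by 9.3 kcal/mol.

The trimethylsilyl member's reaction energy in a conductor-like polarizable continuum model of toluene amounts to -69.2 kcal/mol, the chloro member's to -78.6 kcal/mol; the chloro member's reaction energy is the lower of the two, by 9.4 kcal/mol.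

Run the chloro member's reaction forwards and the trimethylsilyl member's backwards, on paper: the energy of that exchange is the chloro member's reaction energy less the trimethylsilyl member's.

As the medium changes, the trimethylsilyl member's reaction energy shifts by -0.5 kcal/mol, the chloro member's by -0.6 kcal/mol; the difference was -9.3 kcal/mol and becomes -9.4 kcal/mol: a change of 0.1 kcal/mol.

In this class, where 63 pairs of 55 reactions are counted, one reaction energy shifts by 0.5 kcal/mol and a pair's difference by 0.3 kcal/mol (median sizes); in eight pairs out of ten the difference changes by 0.9 kcal/mol at most; a lower member is named in the gas phase in 57 pairs; in the conductor-like model of toluene that member stays lower in 54, gives way in none, and the call is too close in 3; this pair is part of that count.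

If the pair is a new one of this class, carry the difference in the gas phase over unchanged; eight times out of ten the difference in the conductor-like model of toluene lies within 0.9 kcal/mol of that; of the 57 ranked pairs the ranking survives in 54; one reaction energy alone shifts by 0.5 kcal/mol in the median, more than the 0.3 kcal/mol of a difference but short of double; whether the continuum model is right in itself, these counts do not say.

This pair's own difference changes by 0.1 kcal/mol between the two settings, within the rule's 0.9 kcal/mol; and the chloro member keeps the lower reaction energy from the gas phase to the conductor-like model of toluene.

How often such an estimate holds was counted on some computed cases of the class; for further cases it may hold less often.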